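At the reactant end of the path, before any bond has started to change, the atoms stand as on the left of this equation. The step as drawn is `[CH3:6][OH:1].C1CC1[CH:9]=[O:7]>>[CH2:6]=[O:1].C1CC1[CH2:9][OH:7]`. The step drawn here, read from left to right, is an uncatalysed transfer of two hydrogens from an alcohol to a carbonyl group.

The alcohol is methanol, `[CH3:6][OH:1]`. In it O1 is joined to C6 and carries H1, and C6 carries H6 and two further hydrogens that bear no label. The carbonyl compound is cyclopropanecarbaldehyde, `[O:7]=[CH:9]C1CC1`. In it C9 is double-bonded to O7 and carries one unnamed hydrogen of its own and a cyclopropyl group. The cyclopropane ring has three carbons, none of them labelled, and it is drawn intact on both sides of the arrow.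

At the two reacting carbons the drawing therefore differs in one respect: C6 has oxygen and hydrogens as its only neighbours, and C9 has oxygen, hydrogen and a ring carbon. O1 and O7 carry no group beyond what has been named.

Now read across the arrow. Two hydrogens change places, H6 passing from carbon to carbon and H1 from oxygen to oxygen. H6-C6 breaks and H6-C9 forms. O1-H1 breaks and H1-O7 forms. That makes two bonds that form and two that break. Two further bonds stay in place and change their order: C6-O1 rises to a double bond, and C9-O7 drops to a single bond. The two unnamed hydrogens remain on C6, and C9 remains attached to its hydrogen and to the ring.

The right-hand side holds formaldehyde, `[CH2:6]=[O:1]`, and cyclopropylmethanol, `[OH:7][CH2:9]C1CC1`. In formaldehyde O1 carries no hydrogen, and C6 has its two unnamed hydrogens. In cyclopropylmethanol C9 carries the former H6, its own hydrogen and the ring, and O7 carries the former H1. O1 thus begins as a hydroxyl oxygen and ends as a carbonyl oxygen, and O7 makes the opposite change. Each side of the equation has two molecules, neutral as drawn, and no third species appears on either side. The equation fixes the two ends of the path and the list of bonds that change; how far those bonds have come at the saddle point is a matter for the calculation.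

Counted from the complex of the two partners, the energies are electronic, at B3LYP-D3(BJ)/def2-SVP in the gas phase; how far a bond has come is measured by the share made of its change in Wiberg bond order from end to end of the path. The barrier comes to 36.6 kcal/mol, the reaction energy to +13.3 kcal/mol. The saddle point has H6-C9 at 1.35 Å (bond order 0.46), H1-O7 at 1.15 Å (bond order 0.48), H6-C6 at 1.34 Å (bond order 0.47) and O1-H1 at 1.24 Å (bond order 0.39). 52%: so far, on the mean, the four forming and breaking bonds have come at the saddle point; over 125 steps of the class, computed alike, the median is 51%, and the middle eight tenths run from 48% to 53%: this step lies at the upper edge of that span, within a point of its end. These steps split at their median reaction energy, +6.0 kcal/mol: the less uphill half has its saddle points at a median of 50%, the other half at 52%: in this class the bonds have come less far at the saddle points of the less uphill steps; this step is of the more uphill half. Three classes computed alike, in the order of their median reaction energies, each with that median and with the median of how far the bonds have come at its saddle points: 34 steps of the kind a 1,3-dipolar cycloaddition of a nitrile ylide to an imine: -56.4 kcal/mol, 26%; 224 steps of the kind a four-electron ring opening of a 2H-oxete: -27.5 kcal/mol, 48%; this step's own class, 125 steps: +6.0 kcal/mol, 51%. A next step of this step's class has 3 points to allow for around the class's median: eight of ten or more of its steps keep within that; less far the less uphill that next step is.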